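`Fc1cccc([C:7]2=[C:1](C(F)(F)F)[C@@H:4]3CC[C@H:3]2[C:5]3=[O:8])c1>>[O+:8]#[C-:5].Fc1cccc([C:7]2=[CH:3]CC[CH:4]=[C:1]2C(F)(F)F)c1`

`FC(F)(F)[C:1]1=[C:7](Br)[C@@H:3]2CC[C@H:4]1[C:5]2=[O:8]>>[O+:8]#[C-:5].FC(F)(F)[C:1]1=[CH:4]CC[CH:3]=[C:7]1Br`

The pair shown is made of two reactions of a single class: from left to right as drawn, a cheletropic loss of carbon monoxide from a cyclic ketone to a diene each time.

One swap separates the two: the 3-fluorophenyl member has a 3-fluorophenyl group on C7, and the bromo member has a bromine atom there. Left-hand side, in each member: one molecule, a bicyclic ketone whose carbonyl group forms a one-carbon bridge across a six-membered ring. Right-hand side, in each member: two molecules, carbon monoxide and a six-membered ring with two carbon-carbon double bonds. The labels mean the same in both members. C5 is the carbonyl carbon, O8 its oxygen, and C3 and C4 are the ring carbons that C5 bridges; C7-C1 is the ring's double bond on the left. Two bonds break, C3-C5 and C4-C5, and both are gone on the right, where C5 and O8 make up carbon monoxide. C5-O8 rises to a triple bond, with a formal negative charge on C5 and a formal positive charge on O8. In the ring, C3-C7 rises to a double bond, C1-C4 rises to a double bond, and C7-C1 drops to a single bond. On the left-hand side the changed group sits directly on C7, an atom whose bonds change; C7 is bonded to C3, one end of a breaking bond, and C5 is two bonds from C7. On the right-hand side the group is on C7 again, now double-bonded to C3 and single-bonded to C1, at an inner position of the diene.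

The level B3LYP-D3(BJ)/def2-SVP and the gas phase are common to the four reaction energies; lower means further towards the negative; at 1.0 kcal/mol or less apart, two reaction energies are too close to call; for both members the reaction energy is taken between the separate, relaxed molecules of the two sides, right-hand side less left-hand side; the same structures, optimised at B3LYP-D3(BJ)/def2-SVP, are used for both kinds of energy, and the harmonic frequencies come from that level; in the zero-point-corrected energy each molecule's electronic energy is raised by the zero-point energy of its harmonic vibrations.

The reaction energies in electronic energy are 12.6 kcal/mol (the 3-fluorophenyl member) and 11.3 kcal/mol (the bromo member); the bromo member's reaction energy is the lower of the two, by 1.3 kcal/mol.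

The 3-fluorophenyl member's reaction energy in the zero-point-corrected energy amounts to 8.5 kcal/mol, the bromo member's to 7.2 kcal/mol; the two differ by 1.3 kcal/mol, with the bromo member the lower.

Run the bromo member's reaction forwards and the 3-fluorophenyl member's backwards, on paper: the energy of that exchange is the bromo member's reaction energy less the 3-fluorophenyl member's.

Between electronic energy and the zero-point-corrected energy the shifts in reaction energy are -4.1 kcal/mol for the 3-fluorophenyl member, -4.1 kcal/mol for the bromo member: the difference stays at -1.3 kcal/mol, the same to the tenth.

The count for this class covers 320 pairs built from 264 reactions: a reaction energy shifts by 4.1 kcal/mol in the median, a difference by 0.1 kcal/mol (sizes only); eight in ten differences change by 0.3 kcal/mol at most; ranking is possible in electronic energy for 192 pairs: in the zero-point-corrected energy the ranking comes out the same in 178, opposite in none, too close to call in 14; this pair is part of that count.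

If the pair is a new one of this class, the difference in electronic energy serves as the estimate in the zero-point-corrected energy, to within 0.3 kcal/mol eight times out of ten; of the 192 ranked pairs the ranking survives in 178; the 0.1 kcal/mol of a difference compares with 4.1 kcal/mol for a reaction energy on its own: at least double; whether the harmonic treatment is right in itself, these counts do not say.

In this pair the difference is the same to the tenth at both settings, within the rule's 0.3 kcal/mol; and the bromo member keeps the lower reaction energy from electronic energy to the zero-point-corrected energy.

How often such an estimate holds was counted on some computed cases of the class; for further cases it may hold less often.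

With the geometries unchanged, a better level, ωB97M-V/def2-TZVP, gives electronic reaction energies of +8.1 kcal/mol for the 3-fluorophenyl member and +7.2 kcal/mol for the bromo member.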